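What would a forecaster think of, on seeing two structures and nothing else? The structures are these: `CC[C:9](=[O:3])/[C:7](C(=O)OC)=[C:1](/C)[O:8][C:2](C)=O>>CC/[C:9]([O:3][C:2](C)=O)=[C:7](\C(=O)OC)[C:1](C)=[O:8]`. As drawn, from left to right, this step is a 1,5-shift of an acyl group between the two oxygens of an enol ester of a 1,3-dicarbonyl compound.

The forecaster thought of the likeness between the two sides. It reasoned that both sides would be the same structural type, an enol ester with an acyl group at the other end of the double bond. The forecaster argued that the ethyl and methyl groups would only exchange roles between ketone and enol ester, so the step should be essentially thermoneutral.

What does the drawing itself fix? On the left, the acetyl carbon C2 is bonded to O8, and O8 is bonded to C1, which carries a methyl group. C1 is double-bonded to C7, which carries the ester group. C7 is joined to C9, which carries the ethyl group and the ketone oxygen O3. On the right, C2 is bonded to O3. So O3-C2 forms and O8-C2 breaks. C9-C7 rises to a double bond and C1-O8 rises to a double bond, while O3-C9 and C7-C1 each drop to a single bond.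

From a balanced step the forecaster expected a central transition state. It reasoned that the two carbon-oxygen bonds should be similar in length. Each should be stretched beyond a normal single bond and stay short of full separation. The forecaster assumed that the migrating acetyl group would still lean toward its original oxygen. It also thought that the methyl-bearing enol carbon would stabilise the developing ketone slightly less well than the ethyl-bearing one. The forming bond should therefore be marginally the longer of the two. For the cost, the forecaster reasoned that the carbonyl of the migrating acetyl would have to bend out of conjugation. It expected the ketone oxygen to attack an ester carbon of moderate electrophilicity, and it judged that these two demands would set the height of the barrier.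

Three things now have to be known: whether a saddle point exists, where the atoms stand at it, and what it costs. The optimised saddle point has a single imaginary frequency of 321i cm-1.

Where does C2 stand at that point? The yardstick for the breaking bond is O8-C2 at 1.39 Å at the reactant end of the path, and the saddle point has O8-C2 at 1.73 Å at the transition state. The forecast of 1.86 Å for O8-C2 came out 0.13 Å too long, which counts as a hit.

The other side needs the same check. The yardstick there is O3-C2 at 1.39 Å at the product end of the path, and the saddle point has O3-C2 at 1.71 Å at the transition state. The forecast of 1.92 Å for O3-C2 came out 0.21 Å too long. Set side by side, O3-C2 at the transition state, 1.71 Å, and O8-C2, 1.73 Å, are about the same.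

Lengths are one measure, and a second one needs a definition: the charges are IAO charges and the bond orders are of Wiberg's kind, in the IAO basis, at B3LYP-D3(BJ)/def2-SVP. What do the two bonds to C2 look like in this measure? The calculation puts an O3-C2 bond order of 0.49 at the transition state beside an O8-C2 bond order of 0.47.

And the chain between the two oxygens, O3, C9, C7, C1 and O8? Its carbon-oxygen links show an O3-C9 bond order of 1.43 and a C1-O8 bond order of 1.44. Its carbon-carbon links show a C9-C7 bond order of 1.27 and a C7-C1 bond order of 1.28.

How far along the way do the two bonds to C2 stand? O3-C2 has covered 49% of the way to its product bond order, and O8-C2 has covered 52% of the way to its product bond order. The motion at the saddle point can be read in the same spirit: of the stretching of the two forming and breaking bonds in the imaginary mode, O3-C2 makes up 47%. The two forming and breaking bonds have made 51% of their change in bond order on average at the transition state. The blind forecast that the transition state would be central holds: the saddle point is central.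

What of the charges on the three atoms at the centre of the change? O3 carries a charge of -0.43 e on O3 at the reactant end of the path and a charge of -0.37 e on O3 at the transition state. O8 carries a charge of -0.32 e on O8 at the reactant end of the path and a charge of -0.37 e on O8 at the transition state. C2 carries a charge of 0.55 e on C2 at the reactant end of the path and a charge of 0.55 e on C2 at the transition state.

What remains is the cost, and any height needs a convention: barriers are counted from the minimum at the reactant end of the path; unless something else is named they are given in electronic energy, in the gas phase, at B3LYP-D3(BJ)/def2-TZVP//B3LYP-D3(BJ)/def2-SVP. The two ends of the path come first, with a reaction energy of 0.5 kcal/mol in electronic energy between the minima at the two ends of the path at B3LYP-D3(BJ)/def2-TZVP//B3LYP-D3(BJ)/def2-SVP in the gas phase. The climb to the saddle point comes out as a barrier of 10.0 kcal/mol in electronic energy above the minimum at the reactant end of the path at B3LYP-D3(BJ)/def2-TZVP//B3LYP-D3(BJ)/def2-SVP in the gas phase. The blind forecast of 23.0 kcal/mol for the barrier in electronic energy above the minimum at the reactant end of the path at B3LYP-D3(BJ)/def2-TZVP//B3LYP-D3(BJ)/def2-SVP in the gas phase came out 13.0 kcal/mol too high.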